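Let us start with what the forecaster had in hand and what it lacked. To the forecaster, the structures and the changing bonds were open, along with the level and the medium. To the forecaster, every number of the calculation was closed.

We write the reaction on the board with its labels: `C[CH2:8][S:3][S@@:5](CC#N)=[O:1]>>C[CH:8]=[S:3].N#CC[S:5][OH:1]`. As drawn, from left to right, this step is a syn elimination of a thiosulfinate over five centres, giving a thiocarbonyl compound and a sulfenic acid.

We read along the chain: O1 is bonded to S5, S5 to S3, S3 to C8, and C8 carries H8. H8 goes over to O1, so H8-O1 forms, H8-C8 breaks, and S3-S5 breaks as well. C8-S3 rises to a double bond and S5-O1 drops to a single bond. The reacting atoms form a ring of five atoms: O1, S5, S3, C8 and H8.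

Now the forecaster's reasoning. The forecaster reasoned that the weak sulfur-sulfur bond should make the ring easy to close and the bond easy to stretch. It also expected the sulfinyl oxygen to be a reasonably good acceptor of hydrogen. The forecaster judged the net effect of the cyanomethyl group on S5 to be small. The forecaster inferred a figure for the barrier from these points.

The forecaster thought the thiocarbonyl product should be unstable and the step endergonic. The forecaster concluded that the transition state should resemble the products and be late. The forecaster pictured a stretched H8-C8 and a stretched S3-S5 at that transition state, and it guessed a length for each.

We turn to the calculation and fix the convention for the energies on the board: unless something else is named, barriers are counted from the reactant at its lowest located minimum and given in free energy (harmonic, 1 M), in the gas phase, at ωB97M-V/def2-TZVP//B3LYP-D3(BJ)/def2-SVP.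

How high is the climb? The calculation gives a 24.5 kcal/mol barrier in free energy (harmonic, 1 M) above the reactant at its lowest located minimum at ωB97M-V/def2-TZVP//B3LYP-D3(BJ)/def2-SVP in the gas phase. The blind forecast of 24.0 kcal/mol for the barrier in free energy (harmonic, 1 M) above the reactant at its lowest located minimum at ωB97M-V/def2-TZVP//B3LYP-D3(BJ)/def2-SVP in the gas phase proved 0.5 kcal/mol too low, which counts as a hit. The step as a whole comes with a 3.8 kcal/mol reaction energy in free energy (harmonic, 1 M) between the separate, relaxed molecules of the two sides at ωB97M-V/def2-TZVP//B3LYP-D3(BJ)/def2-SVP in the gas phase.

Next we look at the saddle point itself, which has a single imaginary frequency of 1310i cm-1. Of the stretching of the three forming and breaking bonds in the imaginary mode, H8-C8 makes up 51%, and of the stretching of the three forming and breaking bonds in the imaginary mode, S3-S5 makes up 0%. Along the path H8-C8 and H8-O1 change together.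

What about the lengths? At C8 we begin with H8-C8 measuring 1.10 Å at the reactant end of the path and arrive at H8-C8 measuring 1.37 Å at the transition state. The forecast of 1.40 Å for H8-C8 proved 0.03 Å too long, which counts as a hit. On the oxygen side of the travelling hydrogen we write down H8-O1 measuring 1.23 Å, and then H8-O1 measuring 0.98 Å at the product end of the path.

The sulfur-sulfur bond goes on the board next, with S3-S5 measuring 2.22 Å at the reactant end of the path and then S3-S5 measuring 2.61 Å at the transition state. The forecast of 2.60 Å for S3-S5 proved 0.01 Å too short, which counts as a hit.

How far has each bond come? By bond order is meant the Wiberg bond order in the IAO basis, by charge the IAO charge, at B3LYP-D3(BJ)/def2-SVP. At the saddle point we read a bond order of 0.45 for H8-O1 at the transition state, a bond order of 0.43 for H8-C8 and a bond order of 0.39 for S3-S5. The two remaining bonds of the ring stand with a bond order of 1.38 for C8-S3 and a bond order of 1.12 for S5-O1.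

For the charges we set each atom's two ends of the comparison side by side. O1 has a charge of -0.78 e on O1 at the reactant end of the path, and we compare a charge of -0.63 e on O1 at the transition state. S5 has a charge of 0.97 e on S5 at the reactant end of the path, and we compare a charge of 0.69 e on S5 at the transition state.

Now we put the three changing bonds on one scale. The three forming and breaking bonds have made 54% of their change in bond order on average, with a synchronicity of 0.98 at the transition state. The blind forecast that the transition state would be late does not hold: the saddle point is central.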